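Let us begin at the board with `CC[C@:6]1(C)[C:2](=O)[CH:8]=[C:7]1C`. C6 carries a methyl group and an ethyl group, and it is bonded to the carbonyl carbon C2 on one side and to C7 on the other. C2 bears the oxygen and is joined to C8. C8 carries one hydrogen and stands in a double bond to C7, and C7 carries a methyl group of its own. The ring in this drawing has four atoms.

Now we ask which bonds have to change. We write the whole step on the board: `CC[C@:6]1(C)[C:2](=O)[CH:8]=[C:7]1C>>CC/[C:6](C)=[C:7](/C)[CH:8]=[C:2]=O`. C2-C6 breaks, and the ring opens. C2-C8 rises to a double bond. C7-C6 rises to a double bond, and C8-C7 drops to a single bond. C2 ends up as the middle carbon of a ketene.

The rival path has the very same list of bonds. What separates the two is the name of the new alkene. The Z-alkene path ends at `CC/[C:6](C)=[C:7](/C)[CH:8]=[C:2]=O`. There the ethyl group on C6 and the ketene chain on C7 stand on one side of the new double bond. The E-alkene path ends at `CC/[C:6](C)=[C:7](\C)[CH:8]=[C:2]=O`, with those two on opposite sides. Its starting drawing, `CC[C@@:6]1(C)[C:2](=O)[CH:8]=[C:7]1C`, differs from `CC[C@:6]1(C)[C:2](=O)[CH:8]=[C:7]1C` only in the sense of the stereocentre at C6. These two drawings are mirror images, and either enantiomer can take either path.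

What might one make of this with the structures alone? The forecaster reasoned that the two paths would differ only in which group on C6 turns inward toward the carbonyl. It reasoned that neither alkyl group would have an electronic feature to pull it inward. The forecaster thought that the inward group would pass close to C2 and its oxygen. It judged that the ethyl group would be larger than the methyl group in that tight spot. The forecaster reasoned that the methyl group would turn inward on the E-alkene path and the ethyl group on the Z-alkene path. The forecaster expected that the E-alkene path would have a lower barrier than the Z-alkene path.

Unless something else is named, an energy here is an electronic energy at ωB97M-V/def2-TZVP on geometries from B3LYP-D3(BJ)/def2-SVP in the gas phase, and a barrier is counted from the reactant at its lowest located minimum. On the barriers of the pair: the blind forecast that the E-alkene path would have the lower barrier does not hold: the barrier in electronic energy above the reactant at its lowest located minimum at ωB97M-V/def2-TZVP//B3LYP-D3(BJ)/def2-SVP in the gas phase on the Z-alkene path, 33.4 kcal/mol, and that on the E-alkene path, 33.5 kcal/mol, are about the same. Put as a gap between the two paths, the barrier in electronic energy above the reactant at its lowest located minimum at ωB97M-V/def2-TZVP//B3LYP-D3(BJ)/def2-SVP in the gas phase of the E-alkene path and that of the Z-alkene path lie 0.1 kcal/mol apart, which counts as about the same. The Z-alkene path and the E-alkene path lie too close to name a winner.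

Next we look at the two transition states. For this part of the board, the bond orders are of Wiberg's kind, in the IAO basis, at B3LYP-D3(BJ)/def2-SVP. Where along the step does each saddle point stand? The transition state is central in both paths. And what of the bond that breaks, C2-C6? The two paths are about the same in the C2-C6 distance and the share of its change in bond order that C2-C6 has made, all at the transition state.

Now we turn to the products of the two steps. The reaction energy in electronic energy between the separate, relaxed molecules of the two sides at ωB97M-V/def2-TZVP//B3LYP-D3(BJ)/def2-SVP in the gas phase on the Z-alkene path, 3.8 kcal/mol, and that on the E-alkene path, 3.8 kcal/mol, are about the same.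

We can put the barrier question to the pair a second time: the barrier in electronic energy above the reactant at its lowest located minimum at B3LYP-D3(BJ)/def2-SVP in the gas phase on the Z-alkene path, 30.0 kcal/mol, and that on the E-alkene path, 30.0 kcal/mol, are about the same.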